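Read off the drawing `C[C@H:7]1[O:2][CH:5]=[C:3]1Oc1ccccc1>>C/[CH:7]=[C:3](\Oc1ccccc1)[CH:5]=[O:2]`, the groups at the reacting atoms are these: C7 bears a methyl group and one hydrogen, C3 bears a phenoxy group through its oxygen, and C5 bears one hydrogen. The step drawn here, read from left to right, is a four-electron ring opening of a 2H-oxete.

What is the reactant? It is `C[C@H:7]1[O:2][CH:5]=[C:3]1Oc1ccccc1`, a ring of four atoms: C7, O2, C5 and C3 in that order, closed by the link from C3 back to C7. O2 is the ring's one oxygen, joined to C7 and to C5 by single bonds. C5 and C3 share the ring's double bond, so O2 and the phenoxy oxygen each stand on a carbon of that double bond. C7 is the saturated ring carbon and the one stereocentre of the molecule as drawn.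

Which bonds change? The O2-C7 bond breaks, and that opens the ring. O2-C5 rises to a double bond. C3-C7 rises to a double bond. C5-C3 drops to a single bond. No bond forms between atoms that were apart in the reactant, and neither the hydrogens, the methyl group nor the phenoxy group changes its place.

What is new in the product, `C/[CH:7]=[C:3](/[CH:5]=[O:2])Oc1ccccc1`? An aldehyde group, with O2 as its carbonyl oxygen on C5, and an alkene between C3 and C7, which carries the methyl group at one end and the phenoxy group at the other. The stereocentre at C7 is gone, and the phenyl ring is the one ring left in the molecule.

Gas phase, electronic energies, barriers from the reactant at its lowest located minimum; the geometries come from B3LYP-D3(BJ)/def2-SVP. The barrier of this step: 23.5 kcal/mol at B3LYP-D3(BJ)/def2-SVP; 21.8 kcal/mol at B3LYP-D3(BJ)/def2-TZVP; the move, -1.7 kcal/mol. Eight of ten of the 206 steps of its class computed alike show a move between -2.4 kcal/mol and -1.3 kcal/mol, with a median of -1.8 kcal/mol: this step lies inside that span. Add the class's median to a barrier at B3LYP-D3(BJ)/def2-SVP: in eight of ten or more of these steps the sum lay within 0.6 kcal/mol of the barrier at B3LYP-D3(BJ)/def2-TZVP; on a next step of the class allow for as much. On this step itself 23.5 kcal/mol with the median added gives 21.7 kcal/mol, 0.1 kcal/mol from the 21.8 kcal/mol at B3LYP-D3(BJ)/def2-TZVP: within that allowance.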